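`CC(=O)[CH:4]=[N+:2]=[N-:7].COC[CH:1]=[CH2:6]`

The ring of reacting atoms at the saddle point has five members: C4, N2 and N7 come from the diazo compound, C1 and C6 from the alkene. As drawn, the reaction is `CC(=O)[CH:4]=[N+:2]=[N-:7].COC[CH:1]=[CH2:6]>>COC[C@H:1]1[N:7]=[N:2][C@@H:4](C(C)=O)[CH2:6]1`. As drawn, from left to right, this step is a 1,3-dipolar cycloaddition of a diazo compound to an alkene.

What does the diazo compound bring to this ring? The molecule `CC(=O)[CH:4]=[N+:2]=[N-:7]` holds a chain of three reacting atoms, C4, N2 and N7. N2 stands in the middle of the chain and bears the formal positive charge, while N7 stands at its end and bears the formal negative charge. C4-N2 is drawn as a double bond.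

What stands on C4? This carbon carries one hydrogen and an acetyl group. The carbonyl carbon of that group is bonded directly to C4, and the carbonyl oxygen lies outside the ring of reacting atoms.

What does the alkene bring? The molecule `COC[CH:1]=[CH2:6]` has its double bond between C6 and C1. C6 is a methylene end with two hydrogens and no other group. C1 carries one hydrogen and a methoxymethyl group, whose methylene carbon is bonded directly to C1. The ether oxygen stands on that methylene carbon, one atom away from C1, and a methyl group closes the chain.

Which bonds form? Two bonds form, and each joins one molecule to the other. C4-C6 links the carbon that bears the acetyl group to the methylene end of the alkene. N7-C1 links the end nitrogen of the diazo chain to the carbon that bears the methoxymethyl group.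

Which drawn double bonds change? C4-N2 drops to a single bond. C6-C1 also drops to a single bond.

What comes out? The product `COC[C@@H:1]1[CH2:6][C@H:4](C(C)=O)[N:2]=[N:7]1` is a five-membered ring of three carbons and two nitrogens, and it carries no formal charges. A double bond joins N2 and N7. C4 stands beside N2 and keeps its hydrogen and its acetyl group. C1 stands beside N7 and keeps its hydrogen and its methoxymethyl group. C6 is now a ring methylene between C4 and C1, and both of these carbons are stereocentres as drawn.

Energies are electronic, at B3LYP-D3(BJ)/def2-SVP in the gas phase, counted from the complex of the two partners; how far a bond has come means the share made of its change in Wiberg bond order between the path's two ends. This step's barrier is 18.6 kcal/mol and its reaction energy -22.5 kcal/mol. The saddle point in numbers: C4-C6 2.21 Å (bond order 0.36) and N7-C1 2.22 Å (bond order 0.32). The 657 steps of its class, computed alike, have a median of 34% for how far the two forming bonds have come at the saddle point, and eight of ten lie between 27% and 39%; here it is 35% on the mean: this step lies inside that span. Up to a reaction energy of -23.3 kcal/mol, their median, these steps make up the more downhill half, with saddle points at a median of 32%; the other half at 37%: in this class the bonds have come less far at the saddle points of the more downhill steps; this step is of the less downhill half. Beside two other classes computed alike, from the most downhill on, each with its median reaction energy and the median of how far the bonds have come at its saddle points: 3,848 steps of the kind a Diels-Alder reaction: -34.9 kcal/mol, 35%; this step's own class, 657 steps: -23.3 kcal/mol, 34%; 32 steps of the kind a [2+2] cycloreversion of a cyclobutanone to a ketene and an alkene: +22.7 kcal/mol, 52%. In this step's class the bonds have come within 7 points of the class's median in eight of ten or more of the steps: so much to allow for on a next step of the class; less far the more downhill that next step is. For steps of this kind the more reliable ωB97M-V/def2-TZVP puts the reaction energy about 8 kcal/mol lower than B3LYP-D3(BJ)/def2-SVP does, which would make it about -30 kcal/mol for this step. At ωB97M-V/def2-TZVP the median reaction energy for this step's class would be about -31 kcal/mol in place of -23.3 kcal/mol.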